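Two bonds have to be made in `C[N:2]=[N+:6]=[N-:3].C[C:7](C=O)=[CH2:1]>>C[N:2]1[N:6]=[N:3][C@:7](C)(C=O)[CH2:1]1`, N2-C1 and N3-C7, and no bond is drawn as broken outright. In the drawing, N2-N6 drops to a single bond and C1-C7 drops to a single bond. As drawn, from left to right, this step is a 1,3-dipolar cycloaddition of an azide to an alkene.

In the azide `C[N:2]=[N+:6]=[N-:3]`, N2 carries the methyl group, N6 is the central atom with the formal positive charge, and N3 is the terminal atom with the formal negative charge. In the alkene `C[C:7](C=O)=[CH2:1]`, C1 is the methylene end, while C7 carries a methyl group and the carbonyl group. Read from the drawing, N2 goes to C1 and N3 goes to C7, which places the methyl-bearing nitrogen beside the ring methylene and the terminal nitrogen beside the carbon with the two substituents. N6 gains no bond to carbon and remains between N2 and N3. The product `C[N:2]1[N:6]=[N:3][C@:7](C)(C=O)[CH2:1]1` holds a ring of five atoms: N2, N6, N3, C7 and C1. There C7 has four different neighbours, and the drawing gives it one configuration.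

In the calculation, the reacting atoms form a ring of five atoms at the transition state, and the shape there is s-cis: the oxygen of the carbonyl group on C7 lies on the same side of its bond to C7 as the double bond C1-C7. Three matters remain open and are taken up along the path: the position of the transition state, its height, and the extent of bond change there.

For what comes next, energies are given in electronic energy at B3LYP-D3(BJ)/def2-SVP in the gas phase and a barrier is counted from the complex of the two partners, unless something else is named, and bond orders are Wiberg bond orders in the IAO basis. The pairs to watch on the climb are N2 with C1 and N3 with C7. The point at 27% of the stretch of the path in which the bonds change has an electronic energy at B3LYP-D3(BJ)/def2-SVP in the gas phase of 14.8 kcal/mol above the complex of the two partners, with 2.19 Å for N2-C1 (bond order 0.23), 2.47 Å for N3-C7 (0.13).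

Where does the transition state lie on this path? 40% of the stretch of the path in which the bonds change lies before the transition state. How high is the path there? The climb comes out as a barrier of 16.7 kcal/mol at B3LYP-D3(BJ)/def2-SVP in the gas phase, in electronic energy, above the complex of the two partners. Right beside it stands a barrier of 20.3 kcal/mol at ωB97M-V/def2-TZVP//B3LYP-D3(BJ)/def2-SVP in the gas phase, in electronic energy, above the complex of the two partners. How much of the change in bond order has happened at the transition state? At the transition state the two forming bonds stand, on average, at 34% of their change in bond order; under 40% counts as early and over 60% as late, so it is early; the per cent of the stretch measures something else, the place on the way. Along the path the bonds change in one stage.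

Then the same atoms, N2, C1, N3 and C7, come up once more. The point at 99% of the stretch of the path in which the bonds change has an electronic energy at B3LYP-D3(BJ)/def2-SVP in the gas phase of 15.5 kcal/mol below the complex of the two partners, with 1.48 Å for N2-C1 (bond order 0.95), 1.63 Å for N3-C7 (0.86). The path goes on beyond the point at 99% of that stretch: the energy there is still 4.7 kcal/mol above the minimum at the product end of the path. For the step, the calculation gives a reaction energy of -20.2 kcal/mol at B3LYP-D3(BJ)/def2-SVP in the gas phase, in electronic energy, between the minima at the two ends of the path.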